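`CC[N:5]=[N+:2]=[N-:9].COC(=O)[C:1]#[C:3]C(F)(F)F`

Five reacting atoms, N5, N2, N9, C1 and C3, make up the ring in which the bonds change at the saddle point of `CC[N:5]=[N+:2]=[N-:9].COC(=O)[C:1]#[C:3]C(F)(F)F>>CC[n:5]1[n:2][n:9][c:1](C(=O)OC)[c:3]1C(F)(F)F`. The step drawn here, read from left to right, is a 1,3-dipolar cycloaddition of an azide to an alkyne.

The azide is `CC[N:5]=[N+:2]=[N-:9]`, a chain of three nitrogen atoms with an ethyl group on its end atom N5. As drawn, N5 is doubly bonded to the central atom N2, and N2 is doubly bonded to the terminal atom N9. N2 carries a formal positive charge, N9 carries a formal negative charge, and the molecule as a whole is neutral. N9 bears no substituent. The alkyne is `COC(=O)[C:1]#[C:3]C(F)(F)F`. Its two reacting carbons, C1 and C3, are joined by a triple bond, and neither bears a hydrogen. C1 carries a methyl ester group, attached through the carbonyl carbon, and C3 carries a trifluoromethyl group. The two ends of the alkyne differ as drawn, and so do the two ends of the azide, one nitrogen substituted and the other bare. The reaction as drawn pairs them in one way: N5 with C3, and N9 with C1.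

Two bonds form, N5-C3 and N9-C1. N5-N2 and N2-N9 are drawn double in the azide, C3-C1 is drawn triple in the alkyne, and each of these three stays a bond between the same two atoms, now inside a ring. No bond breaks in the change as drawn.

The product is `CC[n:5]1[n:2][n:9][c:1](C(=O)OC)[c:3]1C(F)(F)F`, with a new five-membered ring of three nitrogen atoms and two carbon atoms and no formal charges. N5 bears the ethyl group, C1 the ester group and C3 the trifluoromethyl group, which places the ethyl and trifluoromethyl groups on neighbouring ring atoms.

B3LYP-D3(BJ)/def2-SVP for energies, geometries and harmonic frequencies alike, ideal gases at 298.15 K and 1 atm each; in this class two molecules meet at the saddle point, and barriers count from the separated molecules. A Gibbs free energy of activation adds to the electronic barrier the changes in zero-point energy, thermal enthalpy and, times minus the temperature, entropy. A correction of +15.4 kcal/mol leads from 5.6 kcal/mol in electronic energy to 21.0 kcal/mol in free energy. The entropy term alone comes to +15.0 kcal/mol: at the saddle point two molecules move as one unit, and free motion has turned into vibration. Over 132 counted reactions of the class: a median of +12.4 kcal/mol, +11.5 kcal/mol to +14.1 kcal/mol for four in five; here it lies over that range. What to try on a further reaction of the class: add 12.4 kcal/mol, allow a margin of 1.7 kcal/mol; at least four cases in five stayed inside that. For this reaction the sum is 18.0 kcal/mol, the computed barrier 21.0 kcal/mol: a gap of 3.0 kcal/mol, outside the margin.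

How often such an estimate holds was counted on some computed cases of the class; for further cases it may hold less often.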